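On first seeing the two structures, the forecaster thought of an ethynyl group that would wander from the amine nitrogen to the amide oxygen while the nitrogen would close onto the amide carbon. Let us draw that on the board. The starting molecule is `C#[C:8][N:2](C)C[C:6](N)=[O:5]`, and what we want to reach is `C#[C:8][O:5][C@:6]1(N)C[N:2]1C`. As drawn, N2 carries a methyl group, the ethynyl carbon C8 and a methylene group that leads on to C6. C6 bears the amino group and O5. In the product N2, the methylene carbon and C6 make a ring of three atoms, and O5 carries the ethynyl group.

The forecaster reasoned that the bond from nitrogen to the alkyne should be costly to break, since the nitrogen lone pair would be shared with the triple bond. It reasoned that the amide would be a well stabilised unit, and that the product would give this stabilisation up. The forecaster argued that all the changes would have to happen at once in a tightly constrained array. From all this it expected the barrier to be large. The forecaster concluded that the product should lie above the reactant in energy, so that the saddle point should look like the product. It expected the two new bonds to be fairly far along there, yet still stretched beyond ordinary single bonds.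

Now we turn to the calculation, and we begin with geometry. At the saddle point the reacting atoms N2, C6, O5 and C8 form a ring of four atoms. We ask how close the nitrogen has come to the amide carbon, and the optimised structure shows an N2-C6 distance of 1.49 Å at the transition state. The forecast of 1.80 Å for N2-C6 came out 0.31 Å too long. For reference, this contact ends as an N2-C6 distance of 1.41 Å at the product end of the path.

Next we look at the oxygen and the ethynyl carbon, where the saddle point has a C8-O5 distance of 1.43 Å at the transition state. On this second contact, the forecast of 1.90 Å for C8-O5 came out 0.47 Å too long. The bond that has to go starts with an N2-C8 distance of 1.35 Å at the reactant end of the path, and we find an N2-C8 distance of 1.70 Å at the transition state.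

Lengths are one way of asking how far things have gone; bond orders are another. A word on conventions: the charges are IAO charges and the bond orders are of Wiberg's kind, in the IAO basis, at B3LYP-D3(BJ)/def2-SVP. In these terms N2-C6 has covered 81% of the way to its product bond order at the transition state, and C8-O5 has covered 76% of the way to its product bond order. For the departing bond, N2-C8 has covered 51% of the way to its product bond order. We also note that the three forming and breaking bonds have made 69% of their change in bond order on average. As to where the saddle point sits between the two ends, the blind forecast that the transition state would be late holds: the transition state is late.

That leaves the energies. Before we write any of them down: the level is ωB97M-V/def2-TZVP//B3LYP-D3(BJ)/def2-SVP in the gas phase and the energies are given in electronic energy, unless something else is named; a barrier is counted from the minimum at the reactant end of the path. The two ends of the path are separated by a 40.5 kcal/mol reaction energy in electronic energy between the minima at the two ends of the path at ωB97M-V/def2-TZVP//B3LYP-D3(BJ)/def2-SVP in the gas phase. The climb itself comes out as a barrier of 80.5 kcal/mol in electronic energy above the minimum at the reactant end of the path at ωB97M-V/def2-TZVP//B3LYP-D3(BJ)/def2-SVP in the gas phase. Regarding that height, the blind forecast of 56.0 kcal/mol for the barrier in electronic energy above the minimum at the reactant end of the path at ωB97M-V/def2-TZVP//B3LYP-D3(BJ)/def2-SVP in the gas phase came out 24.5 kcal/mol too low.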